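Exam question: for the step `CC(C)C[C:2]1=[C:9](Cl)[CH2:6][C:7](=[O:3])[CH2:8]1>>CC(C)C[C:2]([C:9](Cl)=[CH2:6])=[CH2:8].[C-:7]#[O+:3]`, which bonds change, and how high is the barrier?

Answer: the reactant `CC(C)C[C:2]1=[C:9](Cl)[CH2:6][C:7](=[O:3])[CH2:8]1` is a five-membered ring of carbon atoms, and its labels read around the ring as C2, C9, C6, C7, C8. C7 is the carbonyl carbon and carries O3. Its two ring neighbours, C6 and C8, are methylene groups with no substituent. The ring double bond lies between C2 and C9, opposite C7. C2 bears the isobutyl group and C9 bears the chlorine. C6 is bonded to C9 and C8 is bonded to C2, so each methylene carbon stands between the carbonyl carbon and one end of the double bond.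

The product side holds the open-chain diene `[CH2:6]=[C:9](Cl)[C:2](=[CH2:8])CC(C)C` and carbon monoxide, `[C-:7]#[O+:3]`. Four of the five ring carbons stay in the diene, and C7 leaves with O3. C6-C7 breaks and C8-C7 breaks, which opens the ring and frees the carbonyl group. No bond forms between atoms that were unbonded in the reactant. C6-C9 rises to a double bond and C2-C8 rises to a double bond, and C9-C2 drops to a single bond. C6 and C8 thus become the methylene ends of the diene, while the chlorine stays on C9 and the isobutyl group stays on C2. C7-O3 is a double bond in the ketone and is drawn as a triple bond in the product, with a formal negative charge on C7 and a formal positive charge on O3. All of these changes belong to the same step.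

What remains is the height of the saddle point between the ring ketone and the two products. No structure was relaxed in a solvent: each number there rests on single points at the gas-phase geometries and is set against the gas phase; energies are electronic, at B3LYP-D3(BJ)/def2-SVP, the barrier counted from the minimum at the reactant end of the path; 0.5 kcal/mol or less counts as about the same. For the loss of C7 and O3 from the ring, the calculation gives a barrier of 54.9 kcal/mol in the gas phase. Acetonitrile raises the barrier by 2.0 kcal/mol in the conductor-like model and raises it by 4.1 kcal/mol in SMD. Toluene raises the barrier by 1.1 kcal/mol in the conductor-like model and raises it by 3.2 kcal/mol in SMD. Of the two solvents in the conductor-like model, acetonitrile gives the higher barrier, by 0.9 kcal/mol. Charges are IAO charges. The labelled atoms are the ring carbons C2, C9, C6, C7 and C8 and the carbonyl oxygen O3; at them C6-C7 and C8-C7 break, C6-C9 and C2-C8 rise to double bonds, C9-C2 drops to a single bond, and C7-O3 goes from the double bond of the ketone to the triple bond of carbon monoxide. Signs aside, the labelled atoms bear 0.41 e less charge at the transition state than at the reactant end of the path. Of every 100 steps computed alike whose labelled atoms bear over 0.10 e less charge, signs aside, at the transition state, acetonitrile in the conductor-like model lowers the barrier in 31, leaves it about the same in 36 and raises it in 33: this step is one of the 33 with the higher barrier; in SMD acetonitrile raises this step's barrier.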